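`C[C:1](=[CH2:8])[CH2:3]O.C=[C:7]=[NH:9]`

The structures of the step show a methyl group on C1 and a hydroxyl group on C3, the carbon next to the alkene: `C[C:1](=[CH2:8])[CH2:3]O.C=[C:7]=[NH:9]>>C=[C:7]([NH2:9])[CH2:8]/[C:1](C)=[CH:3]\O`. Steps of two public data sets, computed anew, with the same pattern of forming, breaking and order-changing bonds between the same elements make up its class.

One molecule, `[CH2:8]=[C:1](C)[CH2:3]O`, is an allylic alcohol. Its alkene joins C1 to the terminal methylene carbon C8, which bears two hydrogens and no other group. C1 carries the methyl group and is bonded to C3, and C3 carries the hydroxyl group and two hydrogens, one of them the named H3. Its partner, `C=[C:7]=[NH:9]`, is a ketenimine, a chain of three heavy atoms with two double bonds in a row. The central carbon C7 is doubly bonded to a terminal methylene group on one side and to N9 on the other. C7 bears no hydrogen, and N9 bears one.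

Two bonds form in this step, and one breaks. C8 of the alcohol bonds to C7 of the ketenimine, and C8-C7 is the new carbon-carbon bond. H3 passes from carbon to nitrogen: C3-H3 breaks and N9-H3 forms. Three other bonds change their order. C8-C1 drops to a single bond, C1-C3 rises to a double bond, and C7-N9 drops to a single bond. At the saddle point, C8, C1, C3, H3, N9 and C7 form a ring of six atoms.

New in the product `C=[C:7]([NH2:9])[CH2:8]/[C:1](C)=[CH:3]\O` are an enol, with the double bond between C1 and C3 and the hydroxyl group on C3, and an amino group on C7. C8 now links C7 and C1 as a methylene bridge.

Geometries from B3LYP-D3(BJ)/def2-SVP; on them electronic energies in the gas phase, barriers from the separated molecules. At B3LYP/def2-SVP this step's barrier is 32.7 kcal/mol, at B3LYP-D3(BJ)/def2-SVP 26.5 kcal/mol: a move by -6.2 kcal/mol. In its class, 52 steps computed alike, the same change comes to -6.9 kcal/mol in the median and to between -8.7 kcal/mol and -5.7 kcal/mol in eight of ten: this step lies inside that span. For a next step of this class computed alike: add the class's median to the barrier at B3LYP/def2-SVP and allow for 1.8 kcal/mol: in eight of ten or more of these steps the sum lay that near the barrier at B3LYP-D3(BJ)/def2-SVP. For this step too the sum came within the allowance: 25.8 kcal/mol, 0.7 kcal/mol from its barrier at B3LYP-D3(BJ)/def2-SVP; with nothing added the two barriers lie 6.2 kcal/mol apart; this step is one of the 52 steps counted.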